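I begin with what sits on the reacting atoms. One molecule is the nitrile ylide `[CH:8]#[N+:3][CH2-:2]`. Its C8 end carries one hydrogen and is triple-bonded to N3. N3 stands in the middle and bears the formal plus charge. C2 at the other end is a methylene carbon and bears the formal minus charge. The other molecule is the terminal alkyne `COC(=O)CC[C:6]#[CH:4]`. C4 carries a single hydrogen. C6 carries the chain. Two methylene groups lie between C6 and the ester group.

Each molecule has two ends, so there are two ways to join them. I write down path 2: `[CH:8]#[N+:3][CH2-:2].COC(=O)CC[C:6]#[CH:4]>>COC(=O)CC[C:6]1=[CH:4][CH2:2][N:3]=[CH:8]1`. Here C8-C6 forms and C2-C4 forms. Now path 1: `[CH:8]#[N+:3][CH2-:2].COC(=O)CC[C:6]#[CH:4]>>COC(=O)CC[C:6]1=[CH:4][CH:8]=[N:3][CH2:2]1`. Here C8-C4 forms and C2-C6 forms. Each product drawn has a five-membered ring. In both products N3 is double-bonded to C8 and single-bonded to C2. In both, C6 and C4 share a double bond. The fork is only a matter of which end meets which.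

Before any number, I take up the forecaster's reasoning. The forecaster reasoned that the charge and the highest occupied orbital of the nitrile ylide would be concentrated on C2, but was probably mistaken about the orbital, which is usually taken to be largest on the nitrile carbon, C8. It reasoned that the chain on C6 would push the lowest empty orbital of the alkyne toward C4, which is probably also mistaken, as an alkyl chain is usually taken to tilt that orbital slightly toward the carbon that bears it. From these premises the forecaster expected that C2 would match with C4. The forecaster argued that path 1 would bring the methylene carbon C2 up to C6 and its chain. It thought that the linear C8 end would be far less sensitive to a neighbouring chain. The forecaster judged that these two effects would reinforce each other. The forecaster expected that path 2 would have the lower barrier.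

Unless something else is named, an energy here is an electronic energy at ωB97M-V/def2-TZVP on geometries from B3LYP-D3(BJ)/def2-SVP in the gas phase, and a barrier is counted from the separated molecules. On the barriers, the blind forecast that path 2 would have the lower barrier does not hold: the barrier in electronic energy above the separated molecules at ωB97M-V/def2-TZVP//B3LYP-D3(BJ)/def2-SVP in the gas phase on path 2, 9.2 kcal/mol, and that on path 1, 9.9 kcal/mol, are about the same.

Now I walk each path to its saddle point. The bond orders are of Wiberg's kind, in the IAO basis and the charges are IAO charges, at B3LYP-D3(BJ)/def2-SVP. I take the pairing of the methylene end with the terminal carbon. The calculation has C8-C6 at 2.45 Å and C2-C4 at 2.47 Å at the transition state of path 2. C2-C4 and C8-C6 are about equally far along at the transition state of path 2. I move to the crossed pairing. The optimised structure has C8-C4 at 2.44 Å and C2-C6 at 2.45 Å at the transition state of path 1. C2-C6 and C8-C4 are about equally far along at the transition state of path 1. I ask where these saddle points stand along the way. The transition state is early in both paths.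

Both barriers stand on the common zero, and I set them side by side. The barrier in electronic energy above the separated molecules at ωB97M-V/def2-TZVP//B3LYP-D3(BJ)/def2-SVP in the gas phase of path 1 and that of path 2 lie 0.7 kcal/mol apart, which counts as about the same. Path 2 and path 1 lie too close to name a winner.

Now the product side. The reaction energy in electronic energy between the separate, relaxed molecules of the two sides at ωB97M-V/def2-TZVP//B3LYP-D3(BJ)/def2-SVP in the gas phase on path 2, -94.8 kcal/mol, and that on path 1, -95.1 kcal/mol, are about the same.

Next I look at the charges. The two paths are about the same in the charge on C8 and the charge on C2, all at the transition state. I turn to the alkyne carbons. They carry a charge of -0.27 e on C4 at the transition state of path 2 and a charge of -0.04 e on C6. The rival saddle point puts a charge of -0.24 e on C4 at the transition state of path 1 and a charge of -0.07 e on C6.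

One check remains, at the level of the geometries. The barrier in electronic energy above the separated molecules at B3LYP-D3(BJ)/def2-SVP in the gas phase on path 2, 6.3 kcal/mol, is lower than that on path 1, 7.6 kcal/mol.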